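Notes to self, starting from the drawing: `COC(=O)[C:4]#[N+:6][N-:8]C.C/[N:7]=[CH:2]/CC(F)(F)F>>COC(=O)[C:4]1=[N:6][N:8](C)[C@@H:2](CC(F)(F)F)[N:7]1C`. On the left-hand molecule C4 carries the ester group and is triple-bonded to N6. N6 holds the formal plus charge and is joined to N8, which holds the formal minus charge and carries a methyl group. On the other molecule N7 carries a methyl group and is double-bonded to C2. C2 carries one hydrogen and a methylene group, and that methylene is joined to a trifluoromethyl group. The step drawn here, read from left to right, is a 1,3-dipolar cycloaddition of a nitrile imine to an imine. Partner A is `C[N-:8][N+:6]#[C:4]C(=O)OC`, which bears C4, N6 and N8, and partner B is `C/[N:7]=[CH:2]/CC(F)(F)F`, which bears C2 and N7.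

Now the bookkeeping between the two sides. Two bonds form, C4-N7 and N8-C2, and no bond is drawn as breaking. The product holds a five-membered ring made of C4, N6, N8, C2 and N7. In that ring N7-C2 drops to a single bond, and C4-N6 goes from triple to double as drawn. C2 ends up as a stereocentre.

Open points: what do the two new contacts look like at the saddle point, and how far along is each one? Which partner gives electrons? What does each partner pay to bend into shape? How high is the climb, and where does the step end?

The calculation locates a saddle point with a single imaginary frequency of 153i cm-1, and its structure has C4-N7 at 2.15 Å and N8-C2 at 3.50 Å at the transition state. Of the stretching of the two forming bonds in the imaginary mode, C4-N7 makes up 85%.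

By bond order is meant the Wiberg bond order in the IAO basis, by charge the IAO charge, at B3LYP-D3(BJ)/def2-SVP. How far has each new bond come? The bond order of C4-N7 at the transition state, 0.24, is larger than that of N8-C2, 0.01. C4-N7 stands at 23% of its change in bond order at the transition state, and N8-C2 stands at 0% of its change in bond order. C4-N7 is further along than N8-C2 at the transition state. The two forming bonds have made 11% of their change in bond order on average at the transition state; this is an early transition state. What about the bonds of the two reactants? The saddle point has C4-N6 with a bond order of 1.99 at the transition state, N7-C2 with a bond order of 1.91 and N8-N6 with a bond order of 1.50.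

Energies come in from here. Energies are given in electronic energy with zero-point energy at ωB97M-V/def2-TZVP//B3LYP-D3(BJ)/def2-SVP in the gas phase and a barrier is counted from the separated molecules, unless something else is named.

Which partner gives electrons? Start with the frontier orbitals: the gap from the HOMO of partner A to the LUMO of partner B at B3LYP-D3(BJ)/def2-SVP, 6.0 eV, and the gap from the HOMO of partner B to the LUMO of partner A at B3LYP-D3(BJ)/def2-SVP, 6.0 eV, are about the same. Then the charges on the two atoms of the leading contact, each compared along the path. N7 has -0.26 e on N7 at the reactant end of the path, set against -0.16 e on N7 at the transition state. C4 has -0.09 e on C4 at the reactant end of the path, set against -0.02 e on C4 at the transition state.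

What does the bending cost? The electronic distortion energy of partner B at B3LYP-D3(BJ)/def2-SVP in the gas phase, 1.6 kcal/mol, is smaller than that of partner A, 8.5 kcal/mol. Opposite these costs stands an electronic interaction energy of -13.2 kcal/mol between the two distorted partners at the transition state at B3LYP-D3(BJ)/def2-SVP in the gas phase.

How high is the climb? The calculation puts it at a barrier of 3.6 kcal/mol at ωB97M-V/def2-TZVP//B3LYP-D3(BJ)/def2-SVP in the gas phase, in electronic energy with zero-point energy, above the separated molecules.

Where does the step end? The two sides are separated by a reaction energy of -59.6 kcal/mol at ωB97M-V/def2-TZVP//B3LYP-D3(BJ)/def2-SVP in the gas phase, in electronic energy with zero-point energy, between the separate, relaxed molecules of the two sides.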